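What happens in this step when the methoxymethyl group on the ring carbon is replaced by a methyl group?

Let us begin with what stays the same. Both reactions use the partner `CC(C)=[O+][O-]`, and both use a ring compound whose ring carbon carries a sulfur with its hydrogen. The bond changes are also alike, and here is the step as drawn for the methoxymethyl member: `C[C:5](C)=[O+:4][O-:2].COCC1([SH:6])CC1>>COCC1([S:6][C:5](C)(C)[O:4][OH:2])CC1`. Read the labels with care. C5-S6 forms, O2-H6 forms and S6-H6 breaks, while C5-O4 drops to a single bond. H6 passes from S6 to O2, and the sulfur ends up attached to C5.

Now to what differs. The methoxymethyl member starts from `COCC1([SH:6])CC1`, and the methyl member starts from `CC1([SH:6])CC1`. The varied group stands on the ring carbon bonded to S6. That ring carbon gains and loses no bond, whereas S6 gains one and loses one. The change therefore sits next to a reacting atom, and the oxygen of the methoxymethyl group lies further off.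

That leaves three open questions. What does the change do to the barrier? What do the bonds look like at each transition state? Where does each step end?

Take the barrier first, and fix the convention for its energies. The setting, unless another is named: electronic energy, ωB97M-V/def2-TZVP//B3LYP-D3(BJ)/def2-SVP, the gas phase, with a barrier measured from the separated molecules. In the calculation, from the methoxymethyl member to the methyl member the barrier in electronic energy above the separated molecules at ωB97M-V/def2-TZVP//B3LYP-D3(BJ)/def2-SVP in the gas phase goes up by 1.1 kcal/mol, from -2.6 kcal/mol to -1.5 kcal/mol.

Next come the two transition states, side by side. The bond orders are of Wiberg's kind, in the IAO basis, at B3LYP-D3(BJ)/def2-SVP. Start at S6, the atom next to the varied group: how far has C5-S6 come in each member? The second bond at that atom is S6-H6: how far has it come? Then move to the oxygen end of the partner: how far has O2-H6 come, and how evenly do the three bonds change? In the calculation, the two members are about the same in the mean share of their change in bond order that the three forming and breaking bonds have made, the share of its change in bond order that C5-S6 has made, the share of its change in bond order that O2-H6 has made, the share of its change in bond order that S6-H6 has made and the synchronicity, all at the transition state.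

Within each member, the two bonds at H6 can also be set against each other. Here, O2-H6 and S6-H6 are about equally far along at the transition state of the methoxymethyl member, and at the transition state of the methyl member, O2-H6 and S6-H6 are about equally far along. As for the place on the path, the transition state is early in both members.

Where does each step end? The products are `COCC1(SC(C)(C)OO)CC1` and `CC1(SC(C)(C)OO)CC1`. Setting each against its own starting molecules, the reaction energy in electronic energy between the separate, relaxed molecules of the two sides at ωB97M-V/def2-TZVP//B3LYP-D3(BJ)/def2-SVP in the gas phase for the methyl member, -43.0 kcal/mol, is higher than that for the methoxymethyl member, -46.4 kcal/mol.

Back at the two barriers for a last look, the barrier in electronic energy above the separated molecules at B3LYP-D3(BJ)/def2-SVP in the gas phase for the methoxymethyl member, -9.7 kcal/mol, is lower than that for the methyl member, -7.5 kcal/mol.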